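The reaction as drawn, `C[c:7]1[n:1][n:9](-c2cc(F)cc(F)c2)[c:2](=O)[o:5]1>>C[C:7]#[N+:1][N-:9]c1cc(F)cc(F)c1.O=[C:2]=[O:5]`, carries a methyl group on C7, a difluorophenyl group on N9 and a carbonyl oxygen on C2 of its ring. As drawn, from left to right, this step is a loss of carbon dioxide from a 1,3,4-oxadiazol-2(3H)-one to a nitrile imine. The reactant `C[c:7]1[n:1][n:9](-c2cc(F)cc(F)c2)[c:2](=O)[o:5]1` is a five-membered ring that runs from C7 through N1 and N9 to C2 and closes through O5 back onto C7. N1 and O5 bear no substituent, and each is bonded to its two ring neighbours alone. The two fluorine atoms of the phenyl group stand meta to N9. As drawn, the ring holds a double bond between C7 and N1, a single bond between C2 and O5, and no formal charge. C7 is thus attached to the methyl group, to N1 and to O5, while C2 is attached to N9, to O5 and to the carbonyl oxygen.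

Two ring bonds break: C7-O5 and N9-C2. These two cuts divide the ring into two fragments. One holds C2, O5 and the carbonyl oxygen; the other holds C7, N1 and N9 with the methyl and difluorophenyl groups. One molecule thus gives two, and the five-membered ring is gone. In the small fragment, `O=[C:2]=[O:5]`, C2-O5 rises to a double bond, and C2 now bears two double bonds to oxygen. In the large fragment, `C[C:7]#[N+:1][N-:9]c1cc(F)cc(F)c1`, C7-N1 rises to a triple bond. The new open chain has the methyl group on C7, a formal positive charge on N1, and a formal negative charge on N9, which keeps the difluorophenyl group. The bond N1-N9 is drawn single on both sides.

Both barriers count from the reactant at its lowest located minimum, at B3LYP-D3(BJ)/def2-SVP, with geometries and harmonic frequencies of that level, as an ideal gas at 298.15 K and 1 atm; in this class one molecule passes through the saddle point. Added here are the changes in zero-point energy and thermal enthalpy and the entropy term, which is minus the temperature times the change in entropy. The barrier goes from 53.6 kcal/mol in electronic energy to 48.1 kcal/mol in free energy: by -5.5 kcal/mol. One molecule keeps its translation and nearly all its rotation: the entropy term alone comes to -2.8 kcal/mol. 83 reactions of the class are counted: their median correction is -5.0 kcal/mol, and four of five run from -5.7 kcal/mol to -4.2 kcal/mol; here it lies inside that range. Taking 5.0 kcal/mol off the electronic barrier of each of these reactions gave the one in free energy to within 0.8 kcal/mol in at least four cases in five: the margin to keep. Here: 48.6 kcal/mol with the median correction, 48.1 kcal/mol by the calculation: 0.5 kcal/mol apart, inside the margin.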